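`C[C@@H:5](CC#N)[C:3](=O)[CH:4]=[N+:8]=[N-:6]`

As drawn, a diazo group sits on C4, with N8 bound to C4 and N6 at the end of the chain; C4 is joined to the carbonyl carbon C3, and on the other side of C3 stands C5, a stereocentre bearing a hydrogen, a methyl group and a cyanomethyl group: `C[C@@H:5](CC#N)[C:3](=O)[CH:4]=[N+:8]=[N-:6]>>C[C@@H:5](CC#N)[CH:4]=[C:3]=O.[N:8]#[N:6]`. As drawn, from left to right, this step is a Wolff rearrangement. On the left stands one molecule, a diazo ketone, with the formal positive charge on N8 and the formal negative charge on N6. On the right stand two molecules: a ketene, in which C4, C3 and the oxygen form a cumulated chain, and dinitrogen, made up of N8 and N6. The new bond is C5-C4, which places the stereocentre on C4. Two bonds are gone: C5-C3, which tied the stereocentre to the carbonyl carbon, and C4-N8, which tied the diazo unit to the carbon chain. C3-C4 rises to a double bond in the ketene. N8-N6, drawn double in the diazo group, is drawn triple in dinitrogen, where both atoms are neutral. The labelled drawings give C5 the same handedness on both sides, with C4 in the position that C3 held. Geometries, harmonic frequencies and energies are all computed at B3LYP-D3(BJ)/def2-SVP in the gas phase; each reaction energy is the difference between the separate, relaxed molecules of the two sides: what the product side has, less what the reactant side has; throughout this class one molecule becomes two; free energies are for ideal gases at 298.15 K, each species at 1 atm. A correction of -12.2 kcal/mol leads from this step's reaction energy of -21.7 kcal/mol in electronic energy to -33.9 kcal/mol in free energy. By itself the entropy term is -10.3 kcal/mol: each of the two products has translation and rotation of its own, where the one reactant had a single share; beside the entropy term stands -1.9 kcal/mol of zero-point energy and thermal enthalpy. Class aside, over 8,144 computed steps in which one molecule becomes two, none larger than 24 non-hydrogen atoms, -15.1 kcal/mol is the median correction, and from -17.1 kcal/mol to -13.3 kcal/mol lie four in five; so a step of no known class is estimated by its electronic reaction energy less 15.1 kcal/mol, with 2.0 kcal/mol as the margin. That margin comes from the steps counted, most of which lose a small molecule, and does not hold for every class: many steps that split a molecule take off about 18 kcal/mol. Narrowed to this class (110 counted steps) the median correction is -12.7 kcal/mol and four in five fall between -13.3 kcal/mol and -12.1 kcal/mol; this step's own correction lies inside that range. The class's rule gives a further step's reaction energy in free energy as its electronic reaction energy less 12.7 kcal/mol, give or take 0.6 kcal/mol (how far that range reaches from its median); the margins told here describe the correction's spread, not the reaction energy's accuracy. The coarser rule, worked on this step, gives -36.8 kcal/mol where the calculation has -33.9 kcal/mol: 2.9 kcal/mol apart, outside the coarser rule's margin of 2.0 kcal/mol. The class's rule yields -21.7 kcal/mol less 12.7 kcal/mol, that is -34.4 kcal/mol, and leaves 0.5 kcal/mol to the computed -33.9 kcal/mol: inside the class's margin of 0.6 kcal/mol; here the class's rule comes nearer. On the same geometries the more reliable ωB97M-V/def2-TZVP gives this step an electronic reaction energy of -32.6 kcal/mol.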